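A: Start with the drawing, `[H]/N=C(/N)[NH:1][NH:5][CH2:8][OH:7]`. N1 carries H1 and sits on the amidine carbon, which also bears an amino group and an imino group. N1 is bonded to N5, N5 to the methylene carbon C8, and C8 carries the hydroxyl oxygen O7.

B: And on the product side?

A: Water, `[OH2:7]`, and the fragment `[H]/N=C(N)\[N:1]=[NH+:5]/[CH2-:8]`, drawn with a formal positive charge on N5 and a formal negative charge on C8. From the drawings, O7-H1 forms, while C8-O7 breaks and N1-H1 breaks.

B: Which atoms make up the cycle in which this happens?

A: N1, N5, C8, O7 and H1, so the reacting atoms close a ring of five atoms at the transition state.

B: What would one expect from the structures alone?

A: A forecaster who saw only the structures expected a single stage, with the hydrogen handed across the small ring while water departs. The forecaster reasoned that turning a neutral molecule into a charge-separated fragment and water should cost energy, and it reasoned that the transition state should therefore lie late. The forecaster thought the hydroxyl oxygen would accept a proton poorly until its link to carbon weakened. From this it expected N1-H1 to stretch before O7-H1 took shape. The forecaster judged that the small ring, the carbanion and the charge separation should make the barrier high, mistakenly taking the carbanion to be unsupported when its charge is in fact shared with N1 by resonance.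

B: Then let us walk the path. What conventions apply?

A: For the energies, unless something else is named, an energy here is an electronic energy at B3LYP-D3(BJ)/def2-SVP in the gas phase, and a barrier is counted from the minimum at the reactant end of the path. For the bonding measures, the bond orders are of Wiberg's kind, in the IAO basis and the charges are IAO charges.

B: Where do H1 and O7 stand at the reactant end of the stretch?

A: Look at the hydrogen between its two partners and at the carbon-oxygen link: at 1% of the stretch of the path in which the bonds change the electronic energy at B3LYP-D3(BJ)/def2-SVP in the gas phase is 6.7 kcal/mol above the minimum at the reactant end of the path, with O7-H1 at 1.91 Å (bond order 0.05), C8-O7 at 1.51 Å (0.91), N1-H1 at 1.02 Å (0.85).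

B: Next I would look at the same three bonds at the top of the profile.

A: There the calculation finds that at 62% of that stretch the energy is 50.6 kcal/mol, with O7-H1 at 1.12 Å (bond order 0.56), C8-O7 at 1.98 Å (0.38), N1-H1 at 1.47 Å (0.33).

B: How does the hydrogen's old bond compare with its new one at that point?

A: By the computed progress, O7-H1 and N1-H1 are about equally far along at the transition state.

B: And the sequence along the whole path?

A: Concerning the sequence, the blind forecast that N1-H1 would change before O7-H1 along the path does not hold: along the path O7-H1 and N1-H1 change together.

B: What of the location of the saddle point?

A: The forecast that the transition state would be late holds: judged by how far the bond changes have come, the transition state is late.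

B: Does any intermediate interrupt the path?

A: On the form of the profile, the forecast that the path would run in one stage holds: the path runs in one stage.

B: That leaves the height.

A: The path's own top amounts to a 50.6 kcal/mol barrier in electronic energy above the minimum at the reactant end of the path at B3LYP-D3(BJ)/def2-SVP in the gas phase. A single-point refinement on the same geometries yields a 52.6 kcal/mol barrier in electronic energy above the minimum at the reactant end of the path at ωB97M-V/def2-TZVP//B3LYP-D3(BJ)/def2-SVP in the gas phase.

B: And the figure put forward from the structures?

A: As to the height, the blind forecast of 50.0 kcal/mol for the barrier in electronic energy above the minimum at the reactant end of the path at B3LYP-D3(BJ)/def2-SVP in the gas phase lies 0.6 kcal/mol under the calculated value and counts as a hit.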